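`CO[C:8](=[CH2:6])[O:4][CH2:2]/[CH:3]=[CH:5]/c1ccc(F)cc1`

Let us start at the board with the ring of six atoms at the saddle point, C2, C3, C5, C6, C8 and O4, a ring that has the chair shape. The step we are looking at is `CO[C:8](=[CH2:6])[O:4][CH2:2]/[CH:3]=[CH:5]/c1ccc(F)cc1>>CO[C:8]([CH2:6][C@H:5](c1ccc(F)cc1)[CH:3]=[CH2:2])=[O:4]`. The step drawn here, read from left to right, is a Claisen-type [3,3]-sigmatropic rearrangement of an allyl vinyl or allyl aryl ether, sulfide or amine.

Let us read the left side atom by atom. O4 is bonded to C2 and to C8. C8 carries the methoxy group and a double bond to C6. C2 is bonded to C3, and C3 carries a double bond to C5, which bears the fluorophenyl group. On the right side, C8 is the carbonyl carbon of the ester group and C2 is a methylene end. Reading across the arrow, C6-C5 forms and O4-C2 breaks. In the same step C8-O4 rises to a double bond and C2-C3 rises to a double bond, while C6-C8 drops to a single bond and C3-C5 drops to a single bond.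

We work with one set of geometries: the saddle point and the minima on both sides are optimised at B3LYP-D3(BJ)/def2-SVP, and every other level here is a single point on those geometries. So we have three questions for this one saddle point. What does each other level do to the barrier? How high is the barrier at each level? And what reaction energy does each level give?

First we agree how to count: unless something else is named, an energy here is an electronic energy at B3LYP-D3(BJ)/def2-SVP in the gas phase and a barrier is counted from the reactant at its lowest located minimum. We take the other levels in the order their names suggest, one functional and one basis set at a time.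

In the calculation, keeping the basis set, set against B3LYP-D3(BJ)/def2-SVP, B3LYP/def2-SVP//B3LYP-D3(BJ)/def2-SVP raises the barrier, counted from the reactant at its lowest located minimum, by 4.5 kcal/mol; both barriers are in electronic energy in the gas phase. Keeping the functional and taking a new basis set, set against B3LYP-D3(BJ)/def2-SVP, B3LYP-D3(BJ)/6-31G(d)//B3LYP-D3(BJ)/def2-SVP lowers the barrier, counted from the reactant at its lowest located minimum, by 2.4 kcal/mol; both barriers are in electronic energy in the gas phase. With a second functional on the board, set against B3LYP-D3(BJ)/def2-SVP, ωB97X-D/def2-SVP//B3LYP-D3(BJ)/def2-SVP raises the barrier, counted from the reactant at its lowest located minimum, by 6.9 kcal/mol; both barriers are in electronic energy in the gas phase. With that functional and a further basis set, set against B3LYP-D3(BJ)/def2-SVP, ωB97X-D/def2-TZVP//B3LYP-D3(BJ)/def2-SVP raises the barrier, counted from the reactant at its lowest located minimum, by 5.4 kcal/mol; both barriers are in electronic energy in the gas phase.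

Now we write up the barriers themselves, in that same order of levels. With the saddle point and the minima on both sides kept as optimised at B3LYP-D3(BJ)/def2-SVP, the barrier in electronic energy above the reactant at its lowest located minimum in the gas phase comes to 18.4 kcal/mol at B3LYP-D3(BJ)/def2-SVP, 22.9 kcal/mol at B3LYP/def2-SVP, 16.0 kcal/mol at B3LYP-D3(BJ)/6-31G(d), 25.3 kcal/mol at ωB97X-D/def2-SVP and 23.8 kcal/mol at ωB97X-D/def2-TZVP.

That leaves the product, set against the reactant. The calculation gives a -32.1 kcal/mol reaction energy at B3LYP-D3(BJ)/def2-SVP in the gas phase, in electronic energy, between the reactant and the product, each at its lowest located minimum. Beside it we write a -28.5 kcal/mol reaction energy at B3LYP/def2-SVP//B3LYP-D3(BJ)/def2-SVP in the gas phase, in electronic energy, between the reactant and the product, each at its lowest located minimum. The next line of our column holds a -33.7 kcal/mol reaction energy at B3LYP-D3(BJ)/6-31G(d)//B3LYP-D3(BJ)/def2-SVP in the gas phase, in electronic energy, between the reactant and the product, each at its lowest located minimum. Under that we put a -35.2 kcal/mol reaction energy at ωB97X-D/def2-SVP//B3LYP-D3(BJ)/def2-SVP in the gas phase, in electronic energy, between the reactant and the product, each at its lowest located minimum. The column closes with a -34.9 kcal/mol reaction energy at ωB97X-D/def2-TZVP//B3LYP-D3(BJ)/def2-SVP in the gas phase, in electronic energy, between the reactant and the product, each at its lowest located minimum.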